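Let us start with what the forecaster could see and what it could not. It had the two drawn reactants, the drawn product, the list of bonds that change, and the method; it had no energy, no length and no bond order from the calculation. The reaction on the board is `C#[C:9][C:5](=O)C(C)(C)O.[CH2:2]=[CH2:8]>>C#[C:9][CH2:2][CH2:8][C:5](=O)C(C)(C)O`. To fix the names: partner A is `C#[C:9][C:5](=O)C(C)(C)O`, which bears C5 and C9, and partner B is `[CH2:2]=[CH2:8]`, which bears C2 and C8. Reading the drawing, C5 is the carbonyl carbon, joined on one side to the carbon that bears two methyl groups and the hydroxyl group, and on the other side to C9, the inner carbon of the terminal alkyne. In the product the two methylene carbons sit between C5 and C9. The bond C5-C9 breaks, the bond C8-C5 forms, and the bond C2-C9 forms. The reacting atoms make a ring of four.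

Now the reasoning from the structures alone. The forecaster pictured a four-centre exchange with poor orbital overlap, and it expected no easier route since no catalyst or initiator is drawn. The forecaster thought that the carbonyl carbon could take up electron density from the alkene, and that the alkynyl carbon could carry some negative charge as it leaves. The forecaster judged that this polarisation would help, but it expected the cost of breaking an unassisted carbon-carbon single bond to decide the height of the barrier. The forecaster reasoned that trading a pi bond and a sigma bond for two sigma bonds should release energy, so the saddle point should not come late. It expected the breaking bond to be stretched while the new bonds were still long, and it concluded that the transition state would lie midway along the path.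

We turn to the optimised saddle point and begin with geometry. The bond that has to go starts with C5-C9 measuring 1.47 Å at the reactant end of the path, and the saddle point has C5-C9 measuring 1.65 Å at the transition state. The forecast of 1.95 Å for C5-C9 came out 0.30 Å too long. Next we look across the ring at the alkynyl end, where the structure shows C2-C9 measuring 2.01 Å. For this distance, the forecast of 2.25 Å for C2-C9 came out 0.24 Å too long. To complete the ring we note the carbonyl end, where the calculation has C8-C5 measuring 1.76 Å.

How far has each bond come? A word on definitions before we answer: the bond orders are of Wiberg's kind, in the IAO basis and the charges are IAO charges, at B3LYP-D3(BJ)/def2-SVP. With that settled, C8-C5 has covered 66% of the way to its product bond order at the transition state, and C2-C9 has covered 35% of the way to its product bond order. For the breaking bond, C5-C9 has covered 28% of the way to its product bond order. Averaging is done for us: the three forming and breaking bonds have made 43% of their change in bond order on average. On the place of the saddle point along the path, the blind forecast that the transition state would be central holds: the saddle point is central.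

Only now do we ask how high the climb is, and we need a convention: unless something else is named, an energy here is an electronic energy at M06-2X/def2-TZVP on geometries from B3LYP-D3(BJ)/def2-SVP in the gas phase, and a barrier is counted from the complex of the two partners. From one end of the path to the other we find a -29.2 kcal/mol reaction energy in electronic energy between the minima at the two ends of the path at M06-2X/def2-TZVP//B3LYP-D3(BJ)/def2-SVP in the gas phase. The climb itself comes out as a 56.1 kcal/mol barrier in electronic energy above the complex of the two partners at M06-2X/def2-TZVP//B3LYP-D3(BJ)/def2-SVP in the gas phase. The blind forecast of 62.0 kcal/mol for the barrier in electronic energy above the complex of the two partners at M06-2X/def2-TZVP//B3LYP-D3(BJ)/def2-SVP in the gas phase came out 5.9 kcal/mol too high.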